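A forecaster working blind had the structures of the two reacting molecules, the bonds that change, the level of theory and the medium, and it had no number from the calculation. The reaction as drawn is `C/[CH:9]=[N:3]\O.[H]/N=[CH:1]\[OH:6]>>[H]/N=[CH:1]\[N:3](O)[CH:9](C)[OH:6]`. Partner A is `[H]/N=[CH:1]\[OH:6]`, which bears C1 and O6, and partner B is `C/[CH:9]=[N:3]\O`, which bears N3 and C9. In partner B, N3 carries a hydroxyl group and a double bond to C9, and C9 carries a methyl group. In partner A, C1 carries the hydroxyl oxygen O6 and a double bond to an imino nitrogen. Reading the product against the reactants, N3-C1 and C9-O6 form, C1-O6 breaks and C9-N3 drops to a single bond. These changes run through a ring of four atoms at the transition state: N3, C1, O6 and C9.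

The forecaster reasoned that a four-centre cyclic transition state with no proton shuttle would be electronically unfavourable. It thought that orbital overlap around the four-membered ring would be poor. The forecaster expected the nitrogen lone pair to align badly with the carbon-oxygen antibond during the approach of O6 to C9. The forecaster judged that the substituents would do little to help. In the forecaster's view the hydroxyl group on N3 would lower the nucleophilicity of that nitrogen somewhat. The methyl group on C9 should give mild support to positive character at that carbon. The imino nitrogen should push electron density toward C1 during the departure of O6. The forecaster inferred a single figure for the barrier from these points.

For the geometry, the forecaster expected C1-O6 to be stretched beyond a normal single bond and still partly engaged at the transition state. It reasoned that the product-side bonds would have to develop substantially before that bond was released. N3-C1 should be well on its way to a single bond at the same point. The forecaster argued that the four-centre arrangement would demand a high degree of bond reorganization ahead of any relaxation into the product. It concluded that the transition state would be central.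

Along the computed path, the path runs in one stage. For the energetics, energies are given in electronic energy at M06-2X/def2-TZVP//B3LYP-D3(BJ)/def2-SVP in the gas phase, unless something else is named, and a barrier is counted from the complex of the two partners. The two ends of the path are linked by a 1.8 kcal/mol reaction energy in electronic energy between the minima at the two ends of the path at M06-2X/def2-TZVP//B3LYP-D3(BJ)/def2-SVP in the gas phase. Bringing the partners into the geometry of the saddle point has its price, and the electronic distortion energy of partner A at B3LYP-D3(BJ)/def2-SVP in the gas phase, 46.9 kcal/mol, is larger than that of partner B, 9.4 kcal/mol. The next quantity is an electronic interaction energy of 3.3 kcal/mol between the two distorted partners at the transition state at B3LYP-D3(BJ)/def2-SVP in the gas phase. Turning to the frontier orbitals, the gap from the HOMO of partner A to the LUMO of partner B at B3LYP-D3(BJ)/def2-SVP, 7.7 eV, and the gap from the HOMO of partner B to the LUMO of partner A at B3LYP-D3(BJ)/def2-SVP, 7.5 eV, are about the same. For the climb itself, one figure is a 59.5 kcal/mol barrier in electronic energy above the separated molecules at B3LYP-D3(BJ)/def2-SVP in the gas phase. The second figure is a 74.7 kcal/mol barrier in electronic energy above the complex of the two partners at M06-2X/def2-TZVP//B3LYP-D3(BJ)/def2-SVP in the gas phase. The blind forecast of 55.0 kcal/mol for the barrier in electronic energy above the complex of the two partners at M06-2X/def2-TZVP//B3LYP-D3(BJ)/def2-SVP in the gas phase was 19.7 kcal/mol too low.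

The optimised saddle point has an N3-C1 distance of 1.86 Å at the transition state. The forecast of 1.85 Å for N3-C1 was 0.01 Å too short, which counts as a hit. The bond that breaks shows a C1-O6 distance of 1.33 Å at the reactant end of the path and a C1-O6 distance of 1.75 Å at the transition state. The forecast of 2.00 Å for C1-O6 was 0.25 Å too long. In the same ring, C9-O6 at the transition state, 1.85 Å, is longer than C1-O6, 1.75 Å. The path ends with an N3-C1 distance of 1.39 Å at the product end of the path and a C9-O6 distance of 1.40 Å.

The electronic picture needs its own convention: charges are IAO charges and bond orders are Wiberg bond orders in the IAO basis, at B3LYP-D3(BJ)/def2-SVP. The bond order of N3-C1 at the transition state, 0.47, and that of C9-O6, 0.43, are about the same. The ring also carries a C1-O6 bond order of 0.53 at the transition state and a C9-N3 bond order of 1.36. Across the ring, partner B has given up 0.12 e of charge at the transition state, and partner A has taken up 0.12 e of charge at the transition state. Oxygen O6 carries -0.47 e on O6 at the reactant end of the path and -0.55 e on O6 at the transition state. How far has each bond come on the way to the product? N3-C1 has covered 42% of the way to its product bond order, and C9-O6 has covered 44% of the way to its product bond order. C9-O6 and N3-C1 are about equally far along at the transition state. For the bond that breaks, C1-O6 has covered 54% of the way to its product bond order at the transition state. The three forming and breaking bonds have made 47% of their change in bond order on average, and the structure has a synchronicity of 0.92 at the transition state. The blind forecast that the transition state would be central holds: the transition state is central.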